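Start at the reactant end of the path and take nothing on trust beyond what is drawn: `C/[N+:8]([O-:2])=[CH:7]/c1cccs1.COC(=O)[C:3]#[C:6]C(F)(F)F>>COC(=O)[C:3]1=[C:6](C(F)(F)F)[C@H:7](c2cccs2)[N:8](C)[O:2]1`. As drawn, from left to right, this step is a 1,3-dipolar cycloaddition of a nitrone to an alkyne. In `C/[N+:8]([O-:2])=[CH:7]/c1cccs1`, N8 carries a methyl group and O2, and a double bond joins it to C7. C7 bears a hydrogen and a thiophene ring, attached at the ring carbon next to sulfur. N8 is formally positive and O2 formally negative. In `COC(=O)[C:3]#[C:6]C(F)(F)F`, C3 and C6 are the two ends of a triple bond: C3 carries the ester group, C6 the trifluoromethyl group.

Read the right-hand side with the same care. Two bonds form, C7-C6 and O2-C3. C7-N8 drops to a single bond. C6-C3, a triple bond on the left, is drawn as a double bond on the right. The product `COC(=O)[C:3]1=[C:6](C(F)(F)F)[C@H:7](c2cccs2)[N:8](C)[O:2]1` holds a five-membered ring, with the ester group and the trifluoromethyl group on neighbouring ring carbons. In it, C7 is bonded to a hydrogen, the thiophene ring, N8 and C6, and the formal charges on N8 and O2 are gone.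

Two conventions are needed for what comes next. Unless something else is named, an energy here is an electronic energy at B3LYP-D3(BJ)/def2-SVP in the gas phase, and a barrier is counted from the complex of the two partners. By bond order is meant the Wiberg bond order in the IAO basis.

How far apart are C7 and C6, and O2 and C3, near the start of the stretch in which the bonds change? 2% into the stretch of the path in which the bonds change, the electronic energy at B3LYP-D3(BJ)/def2-SVP in the gas phase stands at 8.3 kcal/mol above the complex of the two partners; C7-C6 is 2.71 Å long (bond order 0.05), O2-C3 is 2.52 Å long (0.07).

Where does the transition state lie? The transition state comes at 46% of the stretch of the path in which the bonds change.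

How high does that saddle point stand? The calculation gives a 17.4 kcal/mol barrier in electronic energy above the complex of the two partners at B3LYP-D3(BJ)/def2-SVP in the gas phase. Beside it stands a 17.9 kcal/mol barrier in electronic energy above the complex of the two partners at ωB97M-V/def2-TZVP//B3LYP-D3(BJ)/def2-SVP in the gas phase.

How far have the bond changes come there, and is that early or late? Judged by how far the bond changes have come at the transition state, 35% on average (under 40% early, over 60% late), the transition state is early; the per cent of the stretch says where it lies on the way, which is another measure. The path runs in one stage.

What lengths and bond orders do C7-C6 and O2-C3 reach toward the close of the stretch? 98% into the stretch of the path in which the bonds change, the electronic energy at B3LYP-D3(BJ)/def2-SVP in the gas phase stands at 17.1 kcal/mol below the complex of the two partners; C7-C6 is 1.56 Å long (bond order 0.93), O2-C3 is 1.39 Å long (1.03). The point at 98% of that stretch is not the path's end: its energy stands 15.0 kcal/mol above the minimum at the product end of the path. For the whole step, the calculation finds a reaction energy in electronic energy between the minima at the two ends of the path at B3LYP-D3(BJ)/def2-SVP in the gas phase that comes to -32.1 kcal/mol.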